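The reactant side holds two open-chain molecules, and the whole change reads `CS(=O)(=O)/[CH:9]=[CH:3]/[CH:8]=[CH2:1].C=C[CH:2]=[O:6]>>C=C[C@H:2]1[CH2:1][CH:8]=[CH:3][C@@H:9](S(C)(=O)=O)[O:6]1`. One is a butadiene chain that carries a methylsulfonyl group at one end and a free methylene at the other. The second is an aldehyde whose carbonyl group bears a vinyl group. Two bonds form, C1-C2 and C9-O6, and they close a six-membered ring that contains one oxygen atom. For the diene and the aldehyde, where the path begins, the two partners lie side by side in one complex.

Reactant end of the path, transition state, product end: in that order, the labelled atoms' IAO charges, at B3LYP-D3(BJ)/def2-SVP, in e: C1 -0.27, -0.29, -0.26; C8 -0.13, -0.08, -0.12; C3 -0.10, -0.17, -0.17; C9 -0.36, -0.21, -0.08; C2 0.25, 0.15, 0.10; O6 -0.41, -0.45, -0.40. C2 is the carbonyl carbon of the aldehyde, placed between the vinyl group and O6, and on the way to the transition state C2 has become more negative by 0.10 e: the largest such shift among the labelled atoms. C9 is the diene carbon bonded directly to the sulfur of the methylsulfonyl group, and the largest shift toward positive charge among the labelled atoms on the way to the transition state is C9's: 0.15 e.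

Again reactant end, transition state, product end of the path: the Wiberg orders (IAO basis, at B3LYP-D3(BJ)/def2-SVP) of the bonds that change: C1-C2 0.01, 0.45, 0.98; C9-O6 0.01, 0.43, 0.99; C8-C3 1.10, 1.45, 1.90; C1-C8 1.89, 1.39, 1.03; C3-C9 1.84, 1.40, 1.02; C2-O6 1.83, 1.35, 0.92. Over the bonds that form or break (C1-C2 and C9-O6), and not over those that only change their order, the synchronicity at the transition state comes to 0.97; at 1 all of them would have gone through the same share of their change in bond order. At the transition state the reacting atoms make up a ring of six atoms, in the endo arrangement. Two of the changing bonds end at C2, the new link to the methylene carbon and the carbonyl bond to O6. Two also end at C9, the new link to the carbonyl oxygen and the old double bond to the neighbouring diene carbon. The Wiberg orders of an atom's own changing bonds, summed at the reactant end of the path, then at the transition state, then at the product end: C2 (C1-C2 and C2-O6): 1.84, 1.80, 1.90, with a value at the transition state that is neither its lowest nor its highest by as much as 0.10; C9 (C9-O6 and C3-C9): 1.85, 1.83, 2.01, with a value at the transition state that is neither its lowest nor its highest by as much as 0.10. For the ring closure between the sulfonyl diene and the carbonyl group, the calculation gives a barrier of 25.8 kcal/mol in electronic energy above the separated molecules at ωB97M-V/def2-TZVP//B3LYP-D3(BJ)/def2-SVP in the gas phase.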